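Bonds to track in `O=[c:1]1[o:6][c:7](-c2ccccc2)[n:5][n:3]1-c1ccc(Cl)cc1>>O=[C:1]=[O:6].Clc1ccc([N-:3][N+:5]#[C:7]c2ccccc2)cc1`: C7-O6 and N3-C1 are the two that break, while C7-N5 and C1-O6 stay in place and change order. The step drawn here, read from left to right, is a loss of carbon dioxide from a 1,3,4-oxadiazol-2(3H)-one to a nitrile imine.

Start with the left side. The reactant is a five-membered ring, with its atoms running C1, O6, C7, N5, N3 and back to C1. C1 is the carbonyl carbon: it carries an exocyclic oxygen and has the ring oxygen O6 and the ring nitrogen N3 as its neighbours in the ring. C7 is the other neighbour of O6; it carries an unsubstituted phenyl group and is joined to N5. N3 carries a para-chlorophenyl group, with the chlorine on the ring carbon opposite the one bonded to N3. N5 bears no substituent, and the two nitrogens are bonded to each other.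

Now the right side. With C7-O6 and N3-C1 broken, the ring opens in two places and gives two molecules. One holds C1, O6 and the exocyclic oxygen: C1-O6 rises to a double bond, and C1 ends up double-bonded to both oxygens in carbon dioxide. The other is an open chain of N3, N5 and C7. C7-N5 is drawn there as a triple bond, with a formal positive charge on N5 and a formal negative charge on N3. N3 keeps the para-chlorophenyl group and C7 keeps the phenyl group.

Counted from the reactant at its lowest located minimum: electronic energies, gas phase, geometries from B3LYP-D3(BJ)/def2-SVP throughout. Between B3LYP-D3(BJ)/def2-SVP and ωB97M-V/def2-TZVP this step's barrier moves by +6.7 kcal/mol: from 53.4 kcal/mol to 60.1 kcal/mol. That move has a median of +5.6 kcal/mol in its class (35 steps computed alike) and runs from +5.1 kcal/mol to +6.7 kcal/mol in eight of ten: this step lies at the upper edge of that span. A next step of this class computed alike: its barrier at B3LYP-D3(BJ)/def2-SVP plus the class's median, give or take 1.1 kcal/mol, is what to expect at ωB97M-V/def2-TZVP: it held in eight of ten or more of these steps. Held against this step: the sum, 59.0 kcal/mol, lies 1.1 kcal/mol from the barrier at ωB97M-V/def2-TZVP, 60.1 kcal/mol: inside the allowance.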